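Every bond stays in place on both sides of this step, and one drawing serves for start and end alike. `[O:6]=[C:3]([N:1]([C@@H:4]1[C@H]2S(C(C)(C)[C@@H](N2[C:5]1=O)C(=O)OCc1ccc(C(=O)O)cc1)(=O)=O)[CH3:2])C(F)(F)F` Where does the motion sit? What happens here is a rotation around the bond from carbon to nitrogen of a tertiary amide. Find C3-N1 in the drawing: C3 carries O6 and a trifluoromethyl group, while N1 carries the methyl carbon C2 and the ring carbon C4. That C4 belongs to a four-membered lactam, fused to a five-membered ring with a sulfone, and the lactam carbonyl carbon C5 is bonded to it. Methyl groups and a benzyl ester sit on the five-membered ring. What changes place around the axis? C4 and C2 trade places: C4 is on the side of O6 in the form it leaves, C2 in the form it reaches. Who did the calculating? The origin of the energies and structures is OrbMol v2 (a neural network potential).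

The forecaster reasoned from the drawing alone. Turning about the axis had to break the partial double bond, with the nitrogen going pyramidal at the saddle and its lone pair leaving the carbonyl. The trifluoromethyl group made that carbonyl hungry for electrons, which strengthened the donation and pushed the barrier above that of a simple acetamide, while the electron-poor lactam and sulfone near C4 weakened the donation a little and the crowding between C4 and the trifluoromethyl group destabilised the planar forms, trimming the barrier somewhat. With nothing around the molecule to ease its polar planar form, the forecaster settled on a single figure for the barrier. The start looked the better arrangement, with the large C4 beside the small O6 and the small methyl C2 facing the trifluoromethyl group. In the end form C4 had to lie against that group, though it could turn its hydrogen toward it, and electrostatic repulsion between O6 and the lactam carbonyl in the start form offset part of the penalty, leaving the end form modestly higher. At the saddle the axis was taken to lengthen into essentially a single bond to a pyramidal nitrogen.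

Now the calculation. The potential was fitted to ωB97M-V in def2-TZVPD. What happens to the axis? In the form it leaves C3-N1 is 1.35 Å, at the transition state 1.43 Å, in the form it reaches 1.36 Å. How far does the turn go? The torsion O6-C3-N1-C2 moves from about 180° in the form it leaves to 60° at the saddle point and to about 0° in the form it reaches. The torsion angle O6-C3-N1-C4 moves from about -5° through -68° at the saddle to about -175°. At the saddle point both groups on N1 lean toward O6, one on each face of the carbonyl plane. And the nitrogen? The sum of the three bond angles at N1 goes from 360° in the form it leaves to about 335° at the transition state and to 359° in the form it reaches. N1-C4 turns as well on the way: at the transition state the torsion angle C2-N1-C4-C5 comes to -179°; it is about 130° in the form it leaves and about 145° in the form it reaches. And the carbonyl? In the form it leaves C3-O6 is 1.21 Å, at the transition state 1.19 Å, in the form it reaches 1.21 Å. Gas-phase electronic energy is meant, counted from the starting form, where nothing else is named. The computation yields a barrier of 16.9 kcal/mol in electronic energy. The path was traced from one initial conformer. The same path carries a free energy barrier of 16.7 kcal/mol at 298 K (low modes treated after Grimme) and a return barrier of 12.1 kcal/mol in electronic energy. What does the end cost? Counted from the start, the final form is 4.8 kcal/mol higher in electronic energy. In free energy at 298 K, the end minus the start is 4.5 kcal/mol. Only one of the two ways over the top was followed. How did the forecast fare? For the barrier in electronic energy the forecast came to 17.0 kcal/mol, 0.1 kcal/mol too high. For end minus start in electronic energy the forecast was 1.5 kcal/mol, 3.3 kcal/mol too low. The guess of 1.43 Å for the axis at the saddle point met the computed value.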